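`CC(C)(C)OC(=O)[C@H:5]([C:4]#[CH:9])[O:3][S:7]C`

What happens to the atoms in this step, and how high is its barrier?

Begin at C5 in the reaction as drawn, `CC(C)(C)OC(=O)[C@H:5]([C:4]#[CH:9])[O:3][S:7]C>>CC(C)(C)OC(=O)[CH:5]=[C:4]=[CH:9][S@@:7](C)=[O:3]`. That carbon carries one hydrogen, a tert-butyl ester group, the oxygen O3 and the alkyne carbon C4, and it is drawn with a defined configuration. O3 links C5 to the sulfur S7, and S7 carries a methyl group beside O3. At the other end of the alkyne stands C9, a terminal carbon with one hydrogen. Two short chains leave C5: one runs through O3 to S7, the other through C4 to C9. S7 and C9 are the two chain ends, and they are the atoms that have to meet.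

As drawn, from left to right, this step is a [2,3]-sigmatropic rearrangement of a propargylic sulfenate to an allenyl sulfoxide.

Now take the bonds one at a time. C9-S7 is the new bond, and it joins the terminal alkyne carbon to the sulfur. C5-O3 breaks, and C5 parts from the oxygen it bore in the reactant. C4-C5 rises to a double bond. O3-S7 rises to a double bond as well, and O3 is then bonded to S7 alone. C9-C4, the triple bond of the reactant, is a double bond in the product. At the saddle point the five reacting atoms C5, C4, C9, S7 and O3 form a ring. The product, `C[S@@:7](=[O:3])[CH:9]=[C:4]=[CH:5]C(=O)OC(C)(C)C`, is new in two places: an allene runs over C5, C4 and C9, and S7 bears the methyl group, O3 and C9, with a defined configuration as drawn. The tert-butyl ester group stays on C5.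

Both barriers are electronic energies in the gas phase, counted from the reactant at its lowest located minimum, on geometries from B3LYP-D3(BJ)/def2-SVP. 24.0 kcal/mol at M06-2X/def2-TZVP, 22.4 kcal/mol at ωB97M-V/def2-TZVP: this step's barrier moves by -1.6 kcal/mol between the two. That move has a median of -1.7 kcal/mol in its class (42 steps computed alike) and runs from -2.4 kcal/mol to -1.3 kcal/mol in eight of ten: this step lies inside that span. In eight of ten or more of these steps the class's median, added to the barrier at M06-2X/def2-TZVP, gave the barrier at ωB97M-V/def2-TZVP to within 0.7 kcal/mol: on a next step of the class computed alike allow for that much. This step's own sum, 22.3 kcal/mol, misses its barrier at ωB97M-V/def2-TZVP by 0.1 kcal/mol: within the allowance; without the median added the miss is 1.6 kcal/mol; this step is one of the 42 steps counted.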